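The forecaster saw the drawn structures, the bonds that change and what was asked, and it saw no number of the calculation. The step as drawn is `Clc1nc(n(c1CO)Cc1ccc(-c2ncccc2[C@@:6]([NH+:3]2CCCC2)(OCC(F)(F)F)[O-:7])cc1)CCCC.[c:5]1(=[O:8])[nH:11]cccc1>>C(CC)Cc1n(c(CO)c(Cl)n1)Cc1ccc(cc1)-c1c([C@:6]([OH:7])(OCC(F)(F)F)[N:3]2CCCC2)cccn1.[c:5]1([n:11]cccc1)[OH:8]`. In the substrate, C6 carries O7 with a formal negative charge and N3 with a formal positive charge, and N3 bears H3. In the pyridone, N11 bears H11 and C5 bears O8. In the products, O7 bears the former H11 and O8 bears the former H3. Read off the drawing, O7-H11 and H3-O8 form, while N3-H3 and N11-H11 break. The change drawn is a proton relay via 2-pyridone that turns a zwitterionic tetrahedral adduct into the neutral one.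

The forecaster reasoned that the charge-separated substrate should be very unfavourable in the gas phase. It argued that the alkoxide at O7 should be a strong base with nothing around it to temper it. The forecaster concluded that the neutral products should lie far downhill, and that this driving force should mean a small barrier. It also assumed that the free energy correction should change little for partners tightly bound in the reactant. The forecaster expected the loss of zero-point energy in the moving protons to trim the barrier slightly. For the geometry, the transfer of H11 to O7 was expected to be the more advanced one. The forecaster reasoned that O8 should grow much more basic as N11 gave up its proton, and that O8 should then pull H3 from N3. The highest point should come with H3 in flight, somewhat closer to N3 than to O8. The N3-H3 bond should be moderately stretched beyond its normal length.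

Behind both energies and geometries stands a neural network potential, OrbMol v2. The scale is gas-phase free energy (Grimme's treatment of low modes, 1 atm and 298 K), from the reactant-side minimum; at the reactant end the molecules lie together as one complex. For the step as a whole, the computation gives a reaction energy of -1.9 kcal/mol, from the first minimum to the last, the products staying together as one complex. At this level, from complex to complex, the products lie less far downhill than the forecaster expected. The saddle point gives the step a barrier of 2.4 kcal/mol. The blind forecast of 3.0 kcal/mol for the barrier lies 0.6 kcal/mol over the calculated value. The barrier starts from a single arrangement and conformer of the partners, and a lower one may exist.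

The geometry of the saddle point comes next. Wiberg bond orders come from GFN2-xTB. The two bonds to H11 carry a bond order of 0.38 for N11-H11 in the transition state and a bond order of 0.49 for O7-H11. The two bonds to H3 carry a bond order of 0.68 for N3-H3 and a bond order of 0.21 for H3-O8. Among the bonds between heavy atoms, the calculation returns a bond order of 1.13 for C6-O7, a bond order of 0.82 for C6-N3 and a bond order of 1.36 for O8-C5.

The lengths around H11 begin with the reactant, which has N11-H11 at 1.04 Å in the path's first minimum. The optimised saddle point places H11 with N11-H11 measuring 1.34 Å at the saddle point and O7-H11 at 1.16 Å at the saddle point. The product has O7-H11 of length 0.99 Å at the end of the path.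

Around H3, the reactant has N3-H3 measuring 1.04 Å at the start of the path, and the saddle point has N3-H3 at 1.11 Å at the saddle. The forecast of 1.18 Å for N3-H3 is 0.07 Å longer than the calculated value. On the oxygen side of H3, the product has H3-O8 of length 1.00 Å at the product end, and the saddle point has H3-O8 at 1.46 Å in the transition structure. The guess of 1.35 Å for H3-O8 is 0.11 Å shorter than the calculated value. The potential approximates ωB97M-V with def2-TZVPD. To match DFT on steps of this kind, the energy of the saddle point was lowered by three tenths of a kcal/mol.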